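In `C[N+:9](C)([O-:6])[CH2:3][CH2:5]CCl>>C[N:9](C)[OH:6].ClC[CH:5]=[CH2:3]`, the formally positive nitrogen N9 carries two methyl groups, the formally negative oxygen O6 and the methylene carbon C3, and the neighbouring carbon C5 bears H5, a second hydrogen and a chloromethyl group. As drawn, from left to right, this step is a Cope elimination. The left side is one molecule, `C[N+:9](C)([O-:6])[CH2:3][CH2:5]CCl`, with an unbranched chain of three carbons between N9 and chlorine. The right side is two molecules. One is `C[N:9](C)[OH:6]`, in which N9 bears two methyl groups and O6, and O6 bears the former H5. The other is `[CH2:3]=[CH:5]CCl`, an alkene in which the terminal methylene carbon C3 is doubly bonded to C5, and C5 bears the chloromethyl group. Neither product carries a formal charge. H5 passes from C5 to O6, and H5-O6 is the new bond on the product side. H5-C5 and C3-N9 break. C5-C3 rises to a double bond. Electronic energies in the gas phase are used throughout; by reaction energy is meant the difference between the separate, relaxed molecules of the two sides; one set of geometries, optimised at B3LYP-D3(BJ)/def2-SVP, serves both levels. For this step the calculation gives a reaction energy of 9.1 kcal/mol at M06-2X/def2-TZVP and of 8.1 kcal/mol at ωB97M-V/def2-TZVP; that is a shift of -1.0 kcal/mol. Over 61 counted steps of this class, the shift has a median of -0.4 kcal/mol, eight of ten from -0.8 kcal/mol to 0.0 kcal/mol; among those counted, this step lies under that span. For a further step in this class, the estimate of the reaction energy at ωB97M-V/def2-TZVP is the value at M06-2X/def2-TZVP less 0.4 kcal/mol, allowing 0.4 kcal/mol (how far the span above reaches from its median); such a margin covers the move from one level to the other and says nothing of the error left at the second. Worked on this step, 9.1 kcal/mol less 0.4 kcal/mol makes 8.7 kcal/mol; at ωB97M-V/def2-TZVP the calculation gives 8.1 kcal/mol, 0.6 kcal/mol away, outside the margin.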